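The beta-lactam on the left of `CO[CH:5]1[N:2](C)[C:4](=O)[CH2:6]1>>C[N:2]=[C:4]=O.CO[CH:5]=[CH2:6]` carries a methoxy group and one hydrogen on C5, a methyl group on N2, a carbonyl oxygen on C4 and two hydrogens on C6. What is called its class here: steps of two public data sets, computed anew, whose bonds form, break and change in order between the same elements and in the same pattern as this one's. N2 is an amide nitrogen: it is bonded to the carbonyl carbon C4, to C5 and to its methyl group, and it bears no hydrogen. The four-membered ring runs from N2 to C4, on to C6, on to C5 and back to N2. C5 is bonded to two heteroatoms, the ring nitrogen and the methoxy oxygen, and C6 bears nothing beyond its two hydrogens and its two ring bonds. The ring is cut at two bonds that share no atom: C6-C4 breaks and C5-N2 breaks. Each of the other two ring bonds stays in place: C5-C6 rises to a double bond and N2-C4 rises to a double bond. No bond forms between atoms that were apart in the reactant, and no hydrogen moves. At the saddle point the reacting atoms N2, C4, C6 and C5 form a ring of four atoms. One molecule gives two. One is methyl isocyanate, `C[N:2]=[C:4]=O`, in which C4 bears double bonds to N2 and to its oxygen, and N2 bears the methyl group. The other is methyl vinyl ether, `[CH2:6]=[CH:5]OC`, whose new double bond has the methoxy group and one hydrogen on C5 and a terminal methylene group at C6. Gas phase, electronic energies, barriers from the minimum at the reactant end of the path; the geometries come from B3LYP-D3(BJ)/def2-SVP. The barrier of this step: 45.9 kcal/mol at M06-2X/def2-TZVP; 46.5 kcal/mol at ωB97M-V/def2-TZVP; the move, +0.6 kcal/mol. The class's own record, 85 steps computed alike: a median move of +0.6 kcal/mol, eight of ten from -0.3 kcal/mol to +1.7 kcal/mol: this step lies inside that span. In eight of ten or more of these steps the class's median, added to the barrier at M06-2X/def2-TZVP, gave the barrier at ωB97M-V/def2-TZVP to within 1.1 kcal/mol: on a next step of the class computed alike allow for that much. For this step the sum is 46.5 kcal/mol and the barrier at ωB97M-V/def2-TZVP 46.5 kcal/mol: 0.0 kcal/mol apart, within the allowance; without the median added the miss is 0.6 kcal/mol; this step is one of the 85 steps counted.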